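Bonds first, then everything else, and here is the step to read them from: `[CoH:3]<-1(<-[C-:1]#[O+])(<-[C-]#[O+])(<-[CH:6](C[C@H](Nc2ccc(cc2)Cl)c2ccoc2)=[CH2:5]1)<-[P:4](C)(C)C>>[Co:3](<-[C-]#[O+])(<-[P:4](C)(C)C)([CH2:5][CH2:6]C[C@H](Nc1ccc(Cl)cc1)c1cocc1)<-[C-:1]#[O+]`. C6-H3 forms while Co3-H3 and Co3-C6 turn into an agostic contact. What happens here is a hydride shift from cobalt to the inner carbon of a bound alkene. Arrows mark ligand atoms that lend electrons to the metal, and neighbouring carbons with arrows are held side-on as one unit. With that reading in hand, go round the metal. Co3 holds H3 directly, and it holds C5 and C6 together as the bound alkene. C6 carries the side arm, a carbon chain that ends at a stereocentre bearing a chlorophenylamino group and a furan ring. That arm stays out of the change, and the atoms to watch are H3, C5, C6 and Co3. In the starting complex Co3 holds trimethylphosphine and two carbon monoxide ligands. The origin of the geometries and energies is a neural network potential, OrbMol v2; OrbMol v2 aims to copy ωB97M-V/def2-TZVPD, and a small network taught at that level on similar steps corrected both geometries and energies.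

Now the things the drawing leaves open. How does the alkene sit against the hydride before anything moves? The alkene starts lined up with the bond from Co3 to H3. Where does the phosphorus stand on the metal, and does that change during the step? At the start P4 stands opposite H3 on Co3, and at the end it still stands opposite H3. Does H3 keep any contact with cobalt at the end? Though it is not drawn, at the end H3 and C6 are still held by Co3, an agostic contact. Which spin state applies? The complex was computed as a singlet at all three points. Were other ligand arrangements around cobalt in play? One arrangement of the ligands was computed. Did another part of the molecule, such as the furan ring, get a turn with the hydride? No other reactive group of the molecule was tested.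

On to the shape, reading each length across before the step, the saddle point and after the step, and starting with the hydrogen in transit. At the transition state C6-H3 is 1.62 Å, after the step 1.22 Å. Co3-H3 is 1.47 Å before the step, 1.49 Å at the saddle point and 1.64 Å after the step. Before the step Co3-C6 is 2.21 Å, at the transition state 2.14 Å, after the step 2.16 Å. Next come the alkene carbons. At the saddle point C6-C5 comes to 1.40 Å; it is 1.37 Å before the step and 1.48 Å after the step, and at the transition state Co3-C5 is 2.06 Å, after the step 1.97 Å. The spectator ligands get a look as well. Co3-P4 moves from 2.19 Å through 2.16 Å at the saddle to 2.13 Å. At the saddle point Co3-C1 comes to 1.79 Å; it is 1.77 Å before the step and 1.82 Å after the step. One angle completes the picture of the transfer: the angle C5-Co3-H3 is 87° in the transition state.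

Last, the energies. Energies are gas-phase electronic energy, counted from the first minimum. The step passes through a saddle point 3.3 kcal/mol above the start. One initial conformer stands behind the barrier. End minus start is -0.9 kcal/mol, too little to call one the lower. Zero-point energy is left out of the electronic energies, while a hydrogen moves in this step. The calculation did not choose which carbon ends on cobalt; the drawing set it.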